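Let us start with what the drawing shows. One molecule is `FC(F)(F)[C:8]#[N+:1][O-:5]`. C8 carries the trifluoromethyl group and is triply bonded to N1, which bears the positive formal charge, and O5 at the end bears the negative one. The other molecule is `CC(C)/[CH:7]=[CH:9]/[N+](=O)[O-]`. C7 carries the isopropyl group, C9 carries the nitro group, and the two carbons are joined by a double bond with these groups on opposite sides.

Now we look at the product, `CC(C)[C@@H:7]1[O:5][N:1]=[C:8](C(F)(F)F)[C@H:9]1[N+](=O)[O-]`. C8-C9 forms and O5-C7 forms, so a ring closes. In the same step C8-N1 drops to a double bond and C9-C7 drops to a single bond. So the carbon with the trifluoromethyl group ends up next to the carbon with the nitro group, and the oxygen ends up on the carbon with the isopropyl group. At the saddle point the reacting atoms O5, N1, C8, C9 and C7 form a ring of five atoms.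

The saddle point and the minima on both sides were optimised at B3LYP-D3(BJ)/def2-SVP in the gas phase, and every other level we write up is a single point on those structures. What we want on the board are three things. How high is the barrier at each level? What does each level give for the reaction energy? How far does each barrier stand from that of the geometry's own level?

One convention before any energy: energies are given in electronic energy at B3LYP-D3(BJ)/def2-SVP in the gas phase, unless something else is named, and a barrier is counted from the separated molecules.

We take the barriers as one row, and keeping the structures of the saddle point and of the minima on both sides as B3LYP-D3(BJ)/def2-SVP gave them, the barrier in electronic energy above the separated molecules in the gas phase is 6.6 kcal/mol at B3LYP-D3(BJ)/def2-SVP, 13.3 kcal/mol at B3LYP/6-31G(d), 9.7 kcal/mol at M06-2X/6-31G(d), 14.3 kcal/mol at M06-2X/def2-TZVP and 7.2 kcal/mol at PBE0-D3(BJ)/def2-SVP.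

The reaction energies go in a row of their own. The geometry's own level gives a reaction energy in electronic energy between the separate, relaxed molecules of the two sides at B3LYP-D3(BJ)/def2-SVP in the gas phase that comes to -47.5 kcal/mol. Beside it we write a reaction energy in electronic energy between the separate, relaxed molecules of the two sides at B3LYP/6-31G(d)//B3LYP-D3(BJ)/def2-SVP in the gas phase that comes to -42.3 kcal/mol. Then comes a reaction energy in electronic energy between the separate, relaxed molecules of the two sides at M06-2X/6-31G(d)//B3LYP-D3(BJ)/def2-SVP in the gas phase that comes to -57.5 kcal/mol. With the other basis set we have a reaction energy in electronic energy between the separate, relaxed molecules of the two sides at M06-2X/def2-TZVP//B3LYP-D3(BJ)/def2-SVP in the gas phase that comes to -49.9 kcal/mol. The row closes with a reaction energy in electronic energy between the separate, relaxed molecules of the two sides at PBE0-D3(BJ)/def2-SVP//B3LYP-D3(BJ)/def2-SVP in the gas phase that comes to -53.8 kcal/mol.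

Now the shifts of the barrier, in the same order of levels. In electronic energy in the gas phase, the change from B3LYP-D3(BJ)/def2-SVP to B3LYP/6-31G(d)//B3LYP-D3(BJ)/def2-SVP raises the barrier, counted from the separated molecules, by 6.8 kcal/mol. In electronic energy in the gas phase, the change from B3LYP-D3(BJ)/def2-SVP to M06-2X/6-31G(d)//B3LYP-D3(BJ)/def2-SVP raises the barrier, counted from the separated molecules, by 3.1 kcal/mol. In electronic energy in the gas phase, the change from B3LYP-D3(BJ)/def2-SVP to M06-2X/def2-TZVP//B3LYP-D3(BJ)/def2-SVP raises the barrier, counted from the separated molecules, by 7.8 kcal/mol. In electronic energy in the gas phase, the change from B3LYP-D3(BJ)/def2-SVP to PBE0-D3(BJ)/def2-SVP//B3LYP-D3(BJ)/def2-SVP moves the barrier, counted from the separated molecules, by 0.6 kcal/mol, which counts as about the same.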